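How high is the barrier of `C=[C:6](/[N:1]=[CH:8]\C)[C:2](=O)[NH2:7]>>C=[C:6]=[N:1][CH2:8]C.O=[C:2]=[NH:7]`, and how far does that number differ from one level of theory to another?

Start with the bonds that have to be made and broken. C8-H7 forms, while N7-H7 breaks and C2-C6 breaks: one new bond and two lost. So H7 leaves the nitrogen N7 of the amide group and ends up on C8, the imine carbon that carries the methyl group. Three further bonds change their order as drawn. C2-N7 rises to a double bond, C6-N1 rises to a double bond, and C8-N1 drops to a single bond. C2 keeps its oxygen and departs with N7 as `[NH:7]=[C:2]=O`, and the remainder, with C6 doubly bonded to both its neighbours, is `C=[C:6]=[N:1][CH2:8]C`. H7, N7, C2, C6, N1 and C8 are the reacting atoms, and at the saddle point they form a ring of six atoms.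

This saddle point and the minima on both sides of it were optimised at B3LYP-D3(BJ)/def2-SVP in the gas phase. Two further levels were then applied as single points on those structures, first B3LYP/def2-SVP, then ωB97M-V/def2-TZVP. That leaves three questions for us. How high is the barrier at the level of the optimisation? What does each single point give for it? And what becomes of the reaction energy?

Unless something else is named, an energy here is an electronic energy at B3LYP-D3(BJ)/def2-SVP in the gas phase, and a barrier is counted from the minimum at the reactant end of the path. For this step the calculation finds a 68.6 kcal/mol barrier in electronic energy above the minimum at the reactant end of the path at B3LYP-D3(BJ)/def2-SVP in the gas phase. The first single point gives a 69.1 kcal/mol barrier in electronic energy above the minimum at the reactant end of the path at B3LYP/def2-SVP//B3LYP-D3(BJ)/def2-SVP in the gas phase. The second single point yields a 76.2 kcal/mol barrier in electronic energy above the minimum at the reactant end of the path at ωB97M-V/def2-TZVP//B3LYP-D3(BJ)/def2-SVP in the gas phase.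

Now the reaction energies. The optimised minima have a reaction energy of 24.0 kcal/mol in electronic energy between the minima at the two ends of the path at B3LYP-D3(BJ)/def2-SVP in the gas phase. The first single point gives a reaction energy of 22.3 kcal/mol in electronic energy between the minima at the two ends of the path at B3LYP/def2-SVP//B3LYP-D3(BJ)/def2-SVP in the gas phase. The second single point yields a reaction energy of 22.5 kcal/mol in electronic energy between the minima at the two ends of the path at ωB97M-V/def2-TZVP//B3LYP-D3(BJ)/def2-SVP in the gas phase.

Last comes the size of each difference in the barrier, taken against the level of the optimisation, in the same order as before. Set against B3LYP-D3(BJ)/def2-SVP, B3LYP/def2-SVP//B3LYP-D3(BJ)/def2-SVP moves the barrier, counted from the minimum at the reactant end of the path, by 0.4 kcal/mol, which counts as about the same, both in electronic energy in the gas phase. Next, set against B3LYP-D3(BJ)/def2-SVP, ωB97M-V/def2-TZVP//B3LYP-D3(BJ)/def2-SVP raises the barrier, counted from the minimum at the reactant end of the path, by 7.6 kcal/mol, both in electronic energy in the gas phase.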